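Bonds to make and break in `C[NH:2][O:6][C:5](C)(C)[CH2:3]O>>C/[N:2]=[O+:6]/[C-:5](C)C.O[CH3:3]`: C3-H2 forms, while C5-C3 and N2-H2 break. Reading the drawing, H2 leaves N2 and ends up on C3, and C3 leaves C5 with its hydroxyl oxygen, so the right side has two separate species. One of them is `CO`. In the other, N2 has a double bond to O6, O6 carries a formal positive charge, C5 carries a formal negative charge and keeps its two methyl groups.

Geometry first, for when I come back to this: the saddle point and the minima on both sides were optimised at B3LYP-D3(BJ)/def2-SVP in the gas phase. Two further levels, B3LYP/def2-SVP and ωB97M-V/def2-TZVP, are single points on those geometries. What I want to have on record: how high is this barrier at each level, how far does the number differ from level to level, and what separates the two ends of the path? What follows is electronic energy at B3LYP-D3(BJ)/def2-SVP in the gas phase wherever nothing else is named, with each barrier counted from the minimum at the reactant end of the path.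

Shifts first, barriers afterwards. Start with the dispersion term. At B3LYP-D3(BJ)/def2-SVP, in electronic energy, the D3(BJ) dispersion term moves the barrier, counted from the minimum at the reactant end of the path, by 0.7 kcal/mol, which counts as about the same. Next is the single point whose name carries another functional and another basis set, ωB97M-V/def2-TZVP. Set against B3LYP-D3(BJ)/def2-SVP, ωB97M-V/def2-TZVP//B3LYP-D3(BJ)/def2-SVP raises the barrier, counted from the minimum at the reactant end of the path, by 7.6 kcal/mol, both in electronic energy in the gas phase.

Now the barriers themselves, in the same order, opening with the geometry's own level. The calculation gives this step a barrier of 77.6 kcal/mol in electronic energy above the minimum at the reactant end of the path at B3LYP-D3(BJ)/def2-SVP in the gas phase. Next comes a barrier of 76.9 kcal/mol in electronic energy above the minimum at the reactant end of the path at B3LYP/def2-SVP//B3LYP-D3(BJ)/def2-SVP in the gas phase. The remaining single point arrives at a barrier of 85.2 kcal/mol in electronic energy above the minimum at the reactant end of the path at ωB97M-V/def2-TZVP//B3LYP-D3(BJ)/def2-SVP in the gas phase.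

Last note: the two ends of the path set against each other, same order again. This step has a reaction energy in electronic energy between the minima at the two ends of the path at B3LYP-D3(BJ)/def2-SVP in the gas phase that comes to 42.5 kcal/mol. Next stands a reaction energy in electronic energy between the minima at the two ends of the path at B3LYP/def2-SVP//B3LYP-D3(BJ)/def2-SVP in the gas phase that comes to 40.0 kcal/mol. The remaining single point gives a reaction energy in electronic energy between the minima at the two ends of the path at ωB97M-V/def2-TZVP//B3LYP-D3(BJ)/def2-SVP in the gas phase that comes to 49.9 kcal/mol.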